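Which groups sit on the reacting atoms? In `O=C(C(F)(F)F)[C:7]#[N+:1][S-:5]` a carbonyl carbon bearing a trifluoromethyl group is bonded to C7, so the trifluoroacetyl group stands directly on the carbon end of the chain C7, N1, S5. C7 is triple-bonded to N1. N1 carries a positive formal charge, and S5, at the other end of the chain, carries a negative one and bears no further group. In `CC[C:2]#[C:6]C(=O)OC` C2 and C6 are the two ends of a carbon-carbon triple bond: C2 bears the ethyl group, and C6 bears the methyl ester group through its carbonyl carbon.

What do these two molecules make? They give `CC[c:2]1[c:7](C(=O)C(F)(F)F)[n:1][s:5][c:6]1C(=O)OC`. This product has a five-membered ring, and going round it one meets C2, C7, N1, S5 and C6, with C6 bonded back to C2. Every atom of both reactants is still there, and nothing leaves. The ethyl group remains on C2, the trifluoroacetyl group on C7 and the ester group on C6. The formal charges of the chain are gone from the drawn product.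

Which bonds have to change? Two bonds form in the same step: C7-C2 and S5-C6. C7-N1 and C2-C6 are triple bonds in the drawn reactants and ring bonds in the drawn product.

Which end of the triple bond goes to which end of the chain? The two ends carry different groups, so two ring isomers can be drawn. In this one the ethyl-bearing carbon joins the acyl-bearing carbon, and the ester-bearing carbon joins sulfur. The ethyl and trifluoroacetyl groups therefore stand on neighbouring ring atoms, and the ester group stands next to sulfur.

How high is the barrier to this ring closure?

No structure was relaxed in a solvent: each number there rests on single points at the gas-phase geometries and is set against the gas phase; energies are electronic, at B3LYP-D3(BJ)/def2-SVP, the barrier counted from the complex of the two partners; 0.5 kcal/mol or less counts as about the same. The calculation finds a barrier of 9.4 kcal/mol in the gas phase for this step. For acetonitrile, the conductor-like model raises the barrier by 0.8 kcal/mol; SMD raises it by 1.1 kcal/mol. For toluene, the conductor-like model raises the barrier by 0.4 kcal/mol; SMD raises it by 0.9 kcal/mol: the first counts as about the same as in the gas phase. Between the two solvents in the conductor-like model the barrier differs by 0.4 kcal/mol, which counts as about the same. By charge is meant the IAO charge.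

The labelled atoms are C7, N1 and S5 of the sulfur-bearing reactant and C2 and C6 of the ester-bearing reactant; C7-C2 and S5-C6 form at them, and C7-N1 and C2-C6 change their bond order. The labelled atoms bear 0.14 e more charge, whatever its sign, at the transition state than at the reactant end of the path. In every 100 steps computed alike whose labelled atoms bear over 0.10 e more charge, signs aside, at the transition state, acetonitrile in the conductor-like model lowers the barrier in 64, raises it in 16 and leaves it about the same in 20: this step belongs to the 16 with the higher barrier; in SMD acetonitrile raises this step's barrier.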